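What can be read off the drawings alone? One partner, `[H]/N=[CH:3]\[O:7]N`, has an imine carbon C3 that bears one hydrogen, a double bond to an imine nitrogen, and the oxygen O7, which itself carries an amino group. The other partner, `N[CH:4]=[O:5]`, has a carbonyl carbon C4 with one hydrogen, an amino group and the doubly bonded oxygen O5. In the product, `[H]/N=[CH:3]\[O:5][CH:4](N)[O:7]N`, O5 bridges C3 and C4, and O7 with its amino group now sits on C4. Read as bond changes: O7-C4 forms, C3-O5 forms, C3-O7 breaks, and C4-O5 drops to a single bond. The reacting atoms C3, O5, C4 and O7 form a ring of four atoms at the transition state. No hydrogen changes place.

What would one anticipate from this alone? The forecaster reasoned that the amino group on C4 pushes electron density onto O5 and makes it a good neutral nucleophile. It reasoned that C3 could accept this attack, since its link to O7 could stretch toward a leaving aminooxy group. O5 was therefore expected to bond to C3 first, and this should make C4 electrophilic enough to capture the departing O7. The forecaster pictured an addition-like phase and then a transfer of O7, so it expected a path in two stages through one transition state. The forecaster judged that this transition state would be central. For the height, the forecaster argued that a neutral four-centre exchange lacking any proton relay should be costly.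

Before any number can be weighed, two conventions have to be known. On energies: unless something else is named, an energy here is an electronic energy at B3LYP-D3(BJ)/def2-SVP in the gas phase, and a barrier is counted from the complex of the two partners. On bonds: by bond order is meant the Wiberg bond order in the IAO basis.

Where do the three bonds of the ring stand in the middle of the path? There, 50% into the stretch of the path in which the bonds change, the electronic energy at B3LYP-D3(BJ)/def2-SVP in the gas phase stands at 65.4 kcal/mol above the complex of the two partners; O7-C4 is 1.82 Å long (bond order 0.42), C3-O5 is 1.78 Å long (0.43), C3-O7 is 1.86 Å long (0.42). Where is the saddle point on this scale? The transition state lies at 51% of the stretch of the path in which the bonds change. As to its position: the blind forecast that the transition state would be central holds: judged by how far the bond changes have come, the transition state is central.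

How do the two new bonds compare at that place? O7-C4 and C3-O5 are about equally far along at the transition state. Turning to their sequence along the whole path, the blind forecast that C3-O5 would change before O7-C4 along the path does not hold: along the path O7-C4 and C3-O5 change together. The forecast that the path would run in two stages does not hold: the path has a single stage.

How high is the climb? The path's own top corresponds to a 65.4 kcal/mol barrier in electronic energy above the complex of the two partners at B3LYP-D3(BJ)/def2-SVP in the gas phase. Does a second functional on the same geometry alter it? That check yields a 65.8 kcal/mol barrier in electronic energy above the complex of the two partners at ωB97M-V/def2-TZVP//B3LYP-D3(BJ)/def2-SVP in the gas phase. On the height, the blind forecast of 37.0 kcal/mol for the barrier in electronic energy above the complex of the two partners at B3LYP-D3(BJ)/def2-SVP in the gas phase lies 28.4 kcal/mol under the calculated value.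

What remains to be asked is where the atoms and the energy stand at the product end of the stretch: 100% into the stretch of the path in which the bonds change, the electronic energy at B3LYP-D3(BJ)/def2-SVP in the gas phase stands at 32.2 kcal/mol above the complex of the two partners; O7-C4 is 1.43 Å long (bond order 0.91), C3-O5 is 1.40 Å long (0.93), C3-O7 is 2.32 Å long (0.03).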